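On the ring of `COC(=O)[C:4]1=[CH:5]C[CH:6]=[CH:3]1`, an ester group sits on C4, right next to C5. C6 bears a hydrogen and no ester group, and its neighbour in the ring is C3. In `COC(=O)C[CH:2]=[O:9]`, the aldehyde carbon C2 bears a hydrogen and a methylene group that carries a second ester group, and O9 is the aldehyde oxygen.

The step as drawn is `COC(=O)[C:4]1=[CH:5]C[CH:6]=[CH:3]1.COC(=O)C[CH:2]=[O:9]>>COC(=O)C[C@H:2]1[C@@H:6]2C[C@@H:5]([C:4](C(=O)OC)=[CH:3]2)[O:9]1`. As drawn, from left to right, this step is a hetero-Diels-Alder reaction of a diene with a heterodienophile.

Which bonds change between the two sides? Two bonds form, C6-C2 and C5-O9. C3-C4 rises to a double bond. C4-C5 drops to a single bond, C6-C3 drops to a single bond, and C2-O9 drops to a single bond.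

Where was the saddle point found? It was optimised at B3LYP-D3(BJ)/def2-SVP, and so were the minima on both sides; every other level here is a single point on those structures. At the saddle point the reacting atoms form a ring of six atoms, and its shape is endo.

How far does the barrier differ from one level to another? Unless something else is named, barriers are counted from the separated molecules and given in electronic energy, in the gas phase, at B3LYP-D3(BJ)/def2-SVP. For the dispersion term, at B3LYP-D3(BJ)/def2-SVP, in electronic energy, the D3(BJ) dispersion term lowers the barrier, counted from the separated molecules, by 11.4 kcal/mol. For a change of both functional and basis set, from B3LYP-D3(BJ)/def2-SVP to M06-2X/6-311+G(d,p)//B3LYP-D3(BJ)/def2-SVP the barrier, counted from the separated molecules, rises by 4.9 kcal/mol; both barriers are in electronic energy in the gas phase.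

How high is the barrier itself at each level? In the calculation, one set of structures, the saddle point and the minima on both sides as optimised at B3LYP-D3(BJ)/def2-SVP, gives a barrier in electronic energy above the separated molecules in the gas phase of 12.1 kcal/mol at B3LYP-D3(BJ)/def2-SVP, 23.5 kcal/mol at B3LYP/def2-SVP and 17.0 kcal/mol at M06-2X/6-311+G(d,p).

And what energy separates the two sides of the step? The calculation assigns the step a reaction energy of -12.7 kcal/mol in electronic energy between the separate, relaxed molecules of the two sides at B3LYP-D3(BJ)/def2-SVP in the gas phase. The first single point yields a reaction energy of -5.1 kcal/mol in electronic energy between the separate, relaxed molecules of the two sides at B3LYP/def2-SVP//B3LYP-D3(BJ)/def2-SVP in the gas phase. The second yields a reaction energy of -14.6 kcal/mol in electronic energy between the separate, relaxed molecules of the two sides at M06-2X/6-311+G(d,p)//B3LYP-D3(BJ)/def2-SVP in the gas phase.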